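`[C:6](=O)([c:8]1cc(sc1NC(c1ccccc1)=O)CC)[N:9]1[CH2:1][C@@H:5]([C:3](=O)O)[NH:2][CH2:4][CH2:7]1`

Neighbours first: N9 carries the amide carbonyl C6, which leads on to C8 of a thiophene, C5 carries the carboxylic acid carbon C3, and N2 carries only H2.

`[C:6](=O)([c:8]1cc(sc1NC(c1ccccc1)=O)CC)[N:9]1[CH2:1][C@@H:5]([C:3](=O)O)[NH:2][CH2:4][CH2:7]1`

The moving part is the ring path C7-C4-N2-C5-C1-N9, and a bond from N9 to C7 completes the ring. The motion is a piperazine ring moving out of its chair. In the chair, H2 on N2 is axial and C3 on C5 is equatorial. OrbMol v2 (a neural network potential) gave energies and geometries.

The forecaster began at N9, where the amide left that end of the ring almost flat and sharing its lone pair with C6, and reasoned that softer torsions there would make leaving the chair cheaper than in a saturated carbocycle. The carbon-nitrogen-carbon segments were judged to carry lighter torsional and hydrogen contacts than an all-carbon ring, which took a little more off the cost. At N2 the small H2 was thought to cost almost nothing, while the outward lone pair beside the acid was taken to accept a hydrogen bond from the acid hydroxyl and stabilise the start. The twist had to change the torsion between N2 and C3, but the acid could rotate and recover much of that contact, so the forecaster added only a small penalty. The amide plane and the thiophene, locked by the benzamide hydrogen bond to the carbonyl oxygen, were expected to stay put, and with C3 beta to N9 the forecaster saw little crowding for the twist to relieve. A new contact between the acid and the amide face was allowed to offset a little, and the forecaster settled on a barrier somewhat under the carbocycle figure and a twist-boat well above the chair.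

Geometry first, then energies. A chair stands at the start and a twist-boat at the end. C5-C3 turns as well on the way. The sum of the three bond angles at N2 moves from about 335° through 341° at the saddle to about 335°. The tilt about C6-N9, counted from flat, is about 35° in the transition state. Numbers mean gas-phase electronic energy, measured from the first minimum. The path climbs to a saddle point 9.3 kcal/mol above the start. A single initial conformer lies behind the barrier. The forecast of 9.5 kcal/mol for the barrier ended up 0.2 kcal/mol too high. The second minimum sits 4.3 kcal/mol above the first. For end minus start the forecast came to 5.0 kcal/mol, 0.7 kcal/mol too high. That leaves a barrier of 5.0 kcal/mol for the way back. The potential imitates ωB97M-V/def2-TZVPD. One last note for the file. The step ends short of the opposite chair, which was left out.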